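As a synthetic chemist I start with the drawing: `C[C@@H:4]1[C:2](=O)[CH:3]=[C:6]1c1cccc(C(F)(F)F)c1>>C/[CH:4]=[C:6](/c1cccc(C(F)(F)F)c1)[CH:3]=[C:2]=O`. The ring has four atoms: C2, C3, C6 and C4. C2 carries the carbonyl oxygen, C3 carries one hydrogen, C6 carries an aryl ring with a trifluoromethyl group at its meta position, and C4 carries a methyl group and a hydrogen. The methyl group therefore sits on one end of the bond that has to go, and the carbonyl carbon sits on the other. The bond that breaks is C2-C4. C3-C6 drops to a single bond, C6-C4 rises to a double bond and C2-C3 rises to a double bond. That leaves an open chain: C2 ends as the ketene carbon with its oxygen, and C4 ends as an alkene carbon with the methyl group.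

The fork lies in where that methyl group ends up. The second path reads `C[C@H:4]1[C:2](=O)[CH:3]=[C:6]1c1cccc(C(F)(F)F)c1>>C/[CH:4]=[C:6](\c1cccc(C(F)(F)F)c1)[CH:3]=[C:2]=O`. The same bonds change there. The two reactants are drawn as mirror images, but either enantiomer can take either path. The two paths go by the names E-alkene and Z-alkene. In the E-alkene the methyl group on C4 stands on the same side of C6-C4 as C3, opposite the aryl ring. In the Z-alkene the methyl group stands on the same side as the aryl ring, opposite C3.

The forecaster reasoned that the methyl group would swing inward toward C3 on the E-alkene path and that it would swing outward on the Z-alkene path. An inward methyl group should press its filled orbitals against the breaking bond and the new double bond. It would also run into the ketene carbon and the hydrogen on C3. The forecaster argued that outward rotation would avoid both troubles. The forecaster judged that the methyl group next to the aryl ring would cost something on the outward path, but that this penalty would be the smaller one. The forecaster expected that the Z-alkene path would have the lower barrier and guessed the size of the gap as well.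

For the energies, barriers are counted from the reactant at its lowest located minimum; unless something else is named they are given in electronic energy, in the gas phase, at ωB97M-V/def2-TZVP//B3LYP-D3(BJ)/def2-SVP. On the order of the two barriers, the blind forecast that the Z-alkene path would have the lower barrier holds: the barrier in electronic energy above the reactant at its lowest located minimum at ωB97M-V/def2-TZVP//B3LYP-D3(BJ)/def2-SVP in the gas phase on the Z-alkene path, 27.7 kcal/mol, is lower than that on the E-alkene path, 31.2 kcal/mol. The blind forecast of 4.0 kcal/mol for the gap by which the Z-alkene path would lie below the other, both barriers taken in electronic energy above the reactant at its lowest located minimum at ωB97M-V/def2-TZVP//B3LYP-D3(BJ)/def2-SVP in the gas phase, came out 0.5 kcal/mol too large, which counts as a hit.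

Read straight from the two barriers, the barrier in electronic energy above the reactant at its lowest located minimum at ωB97M-V/def2-TZVP//B3LYP-D3(BJ)/def2-SVP in the gas phase of the E-alkene path lies 3.5 kcal/mol above that of the Z-alkene path. The Z-alkene path is favoured over the E-alkene path, of the paths computed.

Now the saddle points themselves. By bond order is meant the Wiberg bond order in the IAO basis, at B3LYP-D3(BJ)/def2-SVP. At the bond that breaks, the two paths are about the same in the C2-C4 distance and the share of its change in bond order that C2-C4 has made, all at the transition state. As for its place on the way from ring to chain, the transition state is central in both paths. On the product side, the reaction energy in electronic energy between the separate, relaxed molecules of the two sides at ωB97M-V/def2-TZVP//B3LYP-D3(BJ)/def2-SVP in the gas phase on the Z-alkene path, 1.3 kcal/mol, and that on the E-alkene path, 1.2 kcal/mol, are about the same. For comparison, the barrier in electronic energy above the reactant at its lowest located minimum at B3LYP-D3(BJ)/def2-SVP in the gas phase on the Z-alkene path, 25.0 kcal/mol, is lower than that on the E-alkene path, 28.4 kcal/mol.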